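Read off the drawing of `CO/[C:6]([CH:5]=[CH2:9])=[CH:8]/[C:2](C)=[C:7]=O>>CO[C:6]1=[CH:5][CH2:9][C:7](=O)[C:2](C)=[CH:8]1`: the ketene carbon C7 carries its oxygen and C2 and no hydrogen, C2 next door carries a methyl group, and the other end of the chain is the bare methylene C9, whose one carbon neighbour is C5. As drawn, from left to right, this step is a six-electron ring closure of a dienylketene to a cyclohexa-2,4-dienone. The reactant is an open chain of six carbons, running C7, C2, C8, C6, C5, C9. C6 bears a methoxy group, while C8 and C5 bear one hydrogen each. C7 has two double bonds, one to its oxygen and one to C2. The other two double bonds of the chain join C8 to C6 and C5 to C9. C7-C9 forms between the two chain ends. C7-C2, C8-C6 and C5-C9 each drops to a single bond, and C2-C8 and C6-C5 each rises to a double bond. The product has a six-membered carbon ring, in which C7 is now a ketone carbon and C9 a ring methylene with C5 and C7 as neighbours. On geometries from B3LYP-D3(BJ)/def2-SVP throughout: electronic energies in the gas phase, with barriers from the reactant at its lowest located minimum. At B3LYP-D3(BJ)/def2-SVP this step's barrier is 12.3 kcal/mol, at B3LYP-D3(BJ)/def2-TZVP 13.5 kcal/mol: a move by +1.2 kcal/mol. In its class the 127 steps computed alike have a median move of +1.3 kcal/mol; eight of ten moves range from +0.9 kcal/mol to +1.9 kcal/mol: this step lies inside that span. For a next step of this class computed alike, add the class's median to its barrier at B3LYP-D3(BJ)/def2-SVP and allow 0.6 kcal/mol either way for the barrier at B3LYP-D3(BJ)/def2-TZVP: the sum lay that near in eight of ten or more of the steps counted. With nothing added this step's barriers at B3LYP-D3(BJ)/def2-SVP and at B3LYP-D3(BJ)/def2-TZVP lie 1.2 kcal/mol apart; the sum with the median is 13.6 kcal/mol, 0.1 kcal/mol the distance left: within the allowance. This step belongs to the 127 steps counted.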